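`C[O:6][C:9](C)(C)[CH2:2][N:1](C)N`

The ring of four reacting atoms, C9, O6, C2 and N1, belongs to the saddle point of the step `C[O:6][C:9](C)(C)[CH2:2][N:1](C)N>>C[O:6][CH2:2][C:9](C)(C)[N:1](C)N`. The steps classed with this one are steps that start from one molecule, taken from two public data sets and computed anew; they share one pattern of bonds with it: a carbon-nitrogen bond forms, a carbon-oxygen bond forms, a carbon-nitrogen bond breaks and a carbon-oxygen bond breaks. For the class it counts which bonds change and which of them share an atom, nothing else in the molecule; no member has more than 9 non-hydrogen atoms. The step is an isomerisation: one molecule stands on each side, with the same atoms. The reactant is an open-chain hydrazine that also carries an ether oxygen. N1 is a tertiary nitrogen: it bears a methyl group, an amino group and the methylene carbon C2. C2 holds two hydrogens and is joined on its other side to C9, a quaternary carbon. C9 carries two methyl groups and O6, and O6 is the oxygen of a methoxy group, with a methyl group as its other neighbour. C9-O6 breaks and C2-N1 breaks; C9-N1 forms and C2-O6 forms. New in the product are C9-N1, which places N1 on the quaternary carbon C9, and C2-O6, which makes C2 the methylene carbon of a methoxymethyl group. C9 now bears N1, two methyl groups and that methoxymethyl carbon, N1 bears C9 in place of C2, and O6 stands between C2 and its methyl group. One level throughout, B3LYP-D3(BJ)/def2-SVP, geometries and harmonic frequencies included; 298.15 K, an ideal gas at 1 atm; in this class one molecule passes through the saddle point; each barrier is taken from the minimum at the reactant end of the path. To reach a free energy of activation the electronic barrier is corrected for zero-point energy, for thermal enthalpy and, through minus the temperature times its change, for entropy. In free energy the barrier of this step reads 74.6 kcal/mol, in electronic energy 78.5 kcal/mol: they differ by the correction, -3.9 kcal/mol. One molecule keeps its translation and nearly all its rotation: the entropy term alone comes to -0.5 kcal/mol. Four in five of 104 counted steps of the class show a correction from -5.5 kcal/mol to -2.4 kcal/mol, median -4.1 kcal/mol; this step's correction lies inside that range. Taking 4.1 kcal/mol off the electronic barrier of each of these steps gave the one in free energy to within 1.7 kcal/mol in at least four cases in five: the margin to keep. The rule's answer for this step is 74.4 kcal/mol, the calculated barrier 74.6 kcal/mol; they part by 0.2 kcal/mol: inside the margin.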